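A: On both sides of this step the amide arm stays the same, with its fused pyrazole and pyridine rings, its amino group and its alkyne tail.

B: Then let us see the whole step. `[CoH:1]<-1(<-[C-:3]#[O+])(<-[CH:6](=[CH2:4]1)CN(C)C(=O)c1cnc2n(ncc2c1N)CCC#CC)(<-[P:2](C)(C)C)<-[C-]#[O+]>>[Co:1]([CH2:4][CH2:6]CN(C)C(=O)c1c(N)c2c(n(CCC#CC)nc2)nc1)(<-[C-]#[O+])(<-[C-:3]#[O+])<-[P:2](C)(C)C`

A: What sits on the metal?

B: The ligands of Co1 at the start include trimethylphosphine and two carbon monoxide ligands. Co1 also carries H1 and holds the alkene side-on through C4 and C6. C4 is the terminal carbon, and C6 carries the amide arm.

A: Which atoms move?

B: C6-H1 forms, and Co1-H1 and Co1-C6 pass into an agostic contact. What happens here is an insertion of an alkene into a cobalt-hydrogen bond that gives the linear alkyl.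

A: The drawing leaves some questions open. How does the alkene lie at the start?

B: The alkene starts turned across the bond from Co1 to H1 and must line up on the way.

A: Where does the phosphorus stand relative to the moving hydrogen?

B: At the start P2 stands beside H1 on Co1, and at the end it still stands beside H1.

A: Does Co1 let go of H1 at the end?

B: The drawing omits it, but at the end H1 and C6 are still held by Co1, an agostic contact.

A: What stands behind the figures?

B: Both geometries and energies come from OrbMol v2, a neural network potential; OrbMol v2 aims to copy ωB97M-V/def2-TZVPD, and a small network taught at this level on similar steps corrected energies and geometries alike.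

A: What remains open about the complex?

B: All three points were calculated as singlets. Forms with the ligands rearranged were not computed. No other reactive group of the molecule was tried.

A: How does the shape read, starting with the atoms that trade partners?

B: At the transition state C6-H1 is 1.63 Å, after the step 1.18 Å. Co1-H1 moves from 1.47 Å before the step to 1.50 Å at the saddle and to 1.72 Å after the step. Co1-C6 is 2.11 Å in the transition structure, against 2.06 Å before the step and 2.21 Å after the step.

A: And the alkene carbons?

B: Before the step C6-C4 is 1.40 Å, at the transition state 1.40 Å, after the step 1.50 Å. Co1-C4 is 2.06 Å at the transition state and 1.95 Å after the step.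

A: What about the ligands that stay on cobalt, P2 and the carbonyl carbon C3?

B: Before the step Co1-P2 is 2.16 Å, at the saddle point 2.22 Å, after the step 2.23 Å. Co1-C3 is 1.80 Å before the step, 1.76 Å at the saddle point and 1.75 Å after the step.

A: What about the energies?

B: The scale is gas-phase electronic energy, from the starting minimum. The path crosses a saddle point 10.7 kcal/mol above the start. A single initial conformer stands behind the barrier. The step ends 2.1 kcal/mol above its start. That leaves 8.6 kcal/mol for the reverse step.

A: Is anything missing from these energies?

B: Zero-point energy is missing from the electronic energies, while a hydrogen moves in this step. The calculation did not choose which carbon ends on cobalt; the drawing set it.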